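The question is which bonds change in the step `C[C:6]1(C)[S:4][CH:1]=[CH:5][CH:9]=[C:7]1C=O>>C[C:6](C)=[C:7](C=O)/[CH:9]=[CH:5]\[CH:1]=[S:4]` and what barrier this step has in two calculations on one set of geometries. C6 carries two methyl groups and its ring neighbour C7 carries a formyl group, while S4 bears no substituent and C1, C5 and C9 each bear one hydrogen. The step drawn here, read from left to right, is a six-electron ring opening of a 2H-thiopyran, in which the bond from sulfur to the saturated ring carbon breaks, to an open-chain thiocarbonyl compound with a cis middle double bond. The reactant is a six-membered ring of S4, C1, C5, C9, C7 and C6, drawn with double bonds at C5-C1 and C7-C9 and a single bond at C9-C5. S4-C6 breaks, and the ring opens. S4-C1 rises to a double bond, giving a thiocarbonyl end in which S4 is terminal. C6-C7 rises to a double bond, and C6 becomes the open end of the chain at the other side. C9-C5 rises to a double bond in the middle of the chain, and C7-C9 and C5-C1 each drop to a single bond. Both barriers are electronic energies in the gas phase, counted from the reactant at its lowest located minimum, on geometries from B3LYP-D3(BJ)/def2-SVP. From B3LYP-D3(BJ)/def2-SVP to B3LYP-D3(BJ)/def2-TZVP this step's barrier goes from 24.4 kcal/mol to 24.9 kcal/mol: by +0.5 kcal/mol. The median move among 290 steps of its class computed alike is +0.3 kcal/mol; eight of ten moves range from +0.1 kcal/mol to +0.7 kcal/mol: this step lies inside that span. At +0.3 kcal/mol the class's median move adds little, so the allowance matters most; the barrier at B3LYP-D3(BJ)/def2-TZVP of a next step computed alike is estimated by its barrier at B3LYP-D3(BJ)/def2-SVP with the class's median added, give or take 0.4 kcal/mol: eight of ten or more of the counted steps lay inside. By themselves this step's two barriers differ by 0.5 kcal/mol; after the median is added the sum, 24.7 kcal/mol, stands 0.2 kcal/mol away, within the allowance. The 290 steps counted include this step.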